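On the left, `C1CCC([NH2+:8][BH3-:1])C1` carries a cyclopentyl ring on N8, and N8 holds H8 and is bonded to B1, which holds H1. Its partner `C[N:9]=[CH2:7]` has a methyl group on N9 and a methylene end at C7, joined to N9 by a double bond. The full reaction as drawn is `C1CCC([NH2+:8][BH3-:1])C1.C[N:9]=[CH2:7]>>C1CCC([NH:8][BH2:1])C1.C[NH:9][CH3:7]`. As drawn, from left to right, this step is a transfer of two hydrogens from an amine borane to an imine. Reading the drawing, H8-N8 and B1-H1 break, H8-N9 and H1-C7 form, and C7-N9 drops to a single bond. N8 carries a formal positive charge and B1 a formal negative charge on the left, and neither carries one on the right.

From these structures the forecaster reasoned that the two transfers were coupled. It reasoned that the charges would largely cancel in the transition structure. It expected no separate ionic intermediate. It expected the pre-reaction complex to offset some of the cost of stretching the B1-H1 and H8-N8 bonds. The forecaster judged that the reaction would release energy. It reasoned that the strong new bonds to hydrogen should outweigh the weaker bonds broken. It thought that the separated charges of the amine borane would be relieved along the way.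

So how high is the climb? What follows is electronic energy at ωB97M-V/def2-TZVP on geometries from B3LYP-D3(BJ)/def2-SVP in the gas phase, with each barrier counted from the separated molecules, wherever nothing else is named. The saddle point stands at a barrier of 13.4 kcal/mol above the separated molecules, in electronic energy at ωB97M-V/def2-TZVP//B3LYP-D3(BJ)/def2-SVP in the gas phase. As to the height of that saddle point, the blind forecast of 22.0 kcal/mol for the barrier in electronic energy above the separated molecules at ωB97M-V/def2-TZVP//B3LYP-D3(BJ)/def2-SVP in the gas phase came out 8.6 kcal/mol too high.

A chemist will meet other numbers for this same saddle point, so take them one kind of energy at a time. The next entry is a barrier of 11.6 kcal/mol above the separated molecules, in electronic energy with zero-point energy at ωB97M-V/def2-TZVP//B3LYP-D3(BJ)/def2-SVP in the gas phase. After that comes a barrier of 11.1 kcal/mol above the separated molecules, in enthalpy at ωB97M-V/def2-TZVP//B3LYP-D3(BJ)/def2-SVP in the gas phase. The harmonic treatment then gives a barrier of 22.3 kcal/mol above the separated molecules, in free energy (harmonic, 1 atm) at ωB97M-V/def2-TZVP//B3LYP-D3(BJ)/def2-SVP in the gas phase. A separate treatment of the low modes gives a barrier of 23.6 kcal/mol above the separated molecules, in free energy (low modes after Grimme, 1 atm) at ωB97M-V/def2-TZVP//B3LYP-D3(BJ)/def2-SVP in the gas phase.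

The standard state of a free energy for dissolved molecules is a fixed reference concentration, unit molarity, at which every species is taken to stand. On that scale the harmonic treatment gives a barrier of 20.4 kcal/mol above the separated molecules, in free energy (harmonic, 1 M) at ωB97M-V/def2-TZVP//B3LYP-D3(BJ)/def2-SVP in the gas phase. The low-mode treatment on the same scale gives a barrier of 21.7 kcal/mol above the separated molecules, in free energy (low modes after Grimme, 1 M) at ωB97M-V/def2-TZVP//B3LYP-D3(BJ)/def2-SVP in the gas phase.

Now to where the step leads. The path ends on a reaction energy of -22.3 kcal/mol between the minima at the two ends of the path, in electronic energy at ωB97M-V/def2-TZVP//B3LYP-D3(BJ)/def2-SVP in the gas phase. The same two minima show a reaction energy of -22.1 kcal/mol between the minima at the two ends of the path, in electronic energy at B3LYP-D3(BJ)/def2-SVP in the gas phase. Full separation gives a reaction energy of -28.8 kcal/mol between the separate, relaxed molecules of the two sides, in electronic energy at ωB97M-V/def2-TZVP//B3LYP-D3(BJ)/def2-SVP in the gas phase. The blind forecast of -20.0 kcal/mol for the reaction energy in electronic energy between the separate, relaxed molecules of the two sides at ωB97M-V/def2-TZVP//B3LYP-D3(BJ)/def2-SVP in the gas phase came out 8.8 kcal/mol too high.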